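Exam question: what happens, bond by bond, in the step `C[c:10]1[n:4][n:2][cH:6][n:8][n:5]1.COC[C:7]#[C:1]C>>COC[C:7]1=[C:1](C)[C@H:6]2[N:2]=[N:4][C@:10]1(C)[N:5]=[N:8]2`, and how high is its barrier?

In the ring `C[c:10]1[n:4][n:2][cH:6][n:8][n:5]1`, C10 carries a methyl group and C6 carries a hydrogen. The neighbours of C10 in the ring are N4 and N5, and those of C6 are N2 and N8. On the alkyne `C[C:1]#[C:7]COC`, C7 carries the methoxymethyl group and C1 carries a methyl group. The step drawn here, read from left to right, is a Diels-Alder reaction of an azine with an alkyne. Two bonds form as drawn, C10-C7 and C6-C1. In the drawn product, three bridges link C10 and C6: N4-N2, N5-N8 and C7-C1. N4-N2 and N5-N8 are drawn as double bonds there, and C7-C1 is drawn double where the alkyne had it triple.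

From the structures the forecaster reasoned that this step should not be fast, since the alkyne would offer no strong donor. It judged a figure for the barrier above the complex of the two partners. The forecaster reasoned that C6 should be the more electrophilic and less hindered site, since it bore only hydrogen. The forecaster expected the methoxymethyl group on C7 to push triple-bond density toward C1, which is probably mistaken, since the methyl group on C1 is the better donor and should push it toward C7. It concluded that C6-C1 would change before C10-C7. It expected forming bonds of intermediate length and a central transition state. It expected a single transition state and a path in one stage.

Now the path itself. Here the level is B3LYP-D3(BJ)/def2-SVP in the gas phase, energies are told in electronic energy and a barrier is measured from the complex of the two partners, save where something else is named. Bond orders are Wiberg bond orders in the IAO basis. The atoms to watch are C10, C7, C6 and C1, where the new bonds form. Once 3% of the stretch of the path in which the bonds change lies behind, the electronic energy at B3LYP-D3(BJ)/def2-SVP in the gas phase has come to 15.9 kcal/mol above the complex of the two partners; C10-C7 measures 2.64 Å (bond order 0.06), C6-C1 measures 2.62 Å (0.06).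

Where does the transition state lie? 42% of the stretch of the path in which the bonds change lies before the transition state. The blind forecast that the transition state would be central does not hold: judged by how far the bond changes have come at the transition state, 30% on average (under 40% early, over 60% late), the transition state is early; the per cent of the stretch says where it lies on the way, which is another measure.

Do the two new bonds change together or one after the other? At the transition state, C6-C1 and C10-C7 are about equally far along. As to the sequence, the blind forecast that C6-C1 would change before C10-C7 along the path stays open: the calculation does not settle it.

How high is the barrier? In the calculation the saddle point carries a 25.6 kcal/mol barrier in electronic energy above the complex of the two partners at ωB97M-V/def2-TZVP//B3LYP-D3(BJ)/def2-SVP in the gas phase. The path's own energies give a 24.0 kcal/mol barrier in electronic energy above the complex of the two partners at B3LYP-D3(BJ)/def2-SVP in the gas phase. The blind forecast of 24.0 kcal/mol for the barrier in electronic energy above the complex of the two partners at B3LYP-D3(BJ)/def2-SVP in the gas phase is exactly the calculated value and counts as a hit. For the shape of the path, the blind forecast that the path would run in one stage holds: the path has a single stage.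

Look again at C10-C7 and C6-C1 on the far side of the saddle point. Once 51% of the stretch of the path in which the bonds change lies behind, the electronic energy at B3LYP-D3(BJ)/def2-SVP in the gas phase has come to 22.8 kcal/mol above the complex of the two partners; C10-C7 measures 2.16 Å (bond order 0.41), C6-C1 measures 2.05 Å (0.44). At 51% of that stretch the path is not yet at its end: the energy there lies 52.2 kcal/mol above the minimum at the product end of the path. The calculation gives a reaction energy of -29.4 kcal/mol in electronic energy between the minima at the two ends of the path at B3LYP-D3(BJ)/def2-SVP in the gas phase.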